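`O=[C:2]1[CH:8]=[C:5](Cl)[C@H:3]1c1ccncc1`

On C3 sits a pyridine ring, joined through the ring carbon across from its nitrogen, and C3 also carries one hydrogen. One neighbour of C3, C5, carries a chlorine. The other neighbour of C3, C2, is a carbonyl carbon with its oxygen attached by a double bond. C8 stands between C2 and C5 and carries one hydrogen.

The whole starting molecule is `O=C1C=C(Cl)[C@H]1c1ccncc1`, a four-membered all-carbon ring holding a ketone and one ring double bond. With its labels it reads `O=[C:2]1[CH:8]=[C:5](Cl)[C@H:3]1c1ccncc1`. Going round the ring from the carbonyl carbon, the atoms are C2, C8, C5 and C3, and then C2 again. The ring double bond joins C8 and C5, so the chlorine sits on an alkene carbon. C3 is the one saturated ring carbon and a stereocentre as drawn.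

The reaction is a ring opening of this one molecule: `O=[C:2]1[CH:8]=[C:5](Cl)[C@H:3]1c1ccncc1>>O=[C:2]=[CH:8]/[C:5](Cl)=[CH:3]/c1ccncc1`. C2-C3 breaks; this is the ring bond between the carbonyl carbon and the carbon that bears the pyridine ring. C2-C8 rises to a double bond. C5-C3 rises to a double bond. C8-C5 drops to a single bond. No atom leaves, and the four former ring atoms remain linked as an open chain in the order C2, C8, C5, C3.

The product is `O=[C:2]=[CH:8]/[C:5](Cl)=[CH:3]/c1ccncc1`, an isomer of the starting molecule. At one end of its chain stands C2, with double bonds on both sides, one to the oxygen and one to C8. C8 still carries its hydrogen. The chlorine stays on C5, inside the chain. The pyridine ring stays on C3, at the other end of the chain, where C3 still has its hydrogen and is now an alkene carbon.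

45 reactions that we have computed ourselves make up a card of this reaction's class: each, as drawn, an electrocyclic ring opening of a cyclobutenone to a vinylketene, each with a path that joins its two ends; all of them are computed here along the path that forms the new stereogenic double bond in the (Z) form, start from a cyclobutenone with a group at position 4, and have an aryl or hetaryl group as their varied group. Energies are electronic energies at ωB97M-V/def2-TZVP//B3LYP-D3(BJ)/def2-SVP in the gas phase; a barrier counts from the minimum at the reactant end of the path. From 21.7 kcal/mol to 32.7 kcal/mol run the middle eight tenths of the card's barriers; the median of all is 26.0 kcal/mol. How far such an estimate carries, the members show: left out in turn and given the median of the others, they are missed by 3.2 kcal/mol on the mean; for 42% of them the estimate lies within two kcal/mol. Left out in its turn, this reaction is given 26.0 kcal/mol. Calculated, the barrier is 23.2 kcal/mol. Against the card's middle eight tenths this barrier lies inside the span. The estimate is 2.8 kcal/mol too high; this miss is about as large as the card's mean error, 3.2 kcal/mol. At the saddle point, for C2-C3 the card's middle eight tenths run from 2.09 Å to 2.17 Å, the card's estimate is 2.13 Å, the calculated length 2.14 Å. Judged by how far the bond changes have come, the transition state is central.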